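How high is the barrier for opening this four-membered ring, and what does the transition state look like?

Let us begin with what the forecaster could see and what it could not. It had the structures, the bonds that change, the level, the medium and the question; it had no number of the calculation. Here is the step as drawn: `CO[C@@H:5]1[CH:1]=[C:6](Cc2ccccc2)[C:3]1=O>>CO/[CH:5]=[CH:1]\[C:6](Cc1ccccc1)=[C:3]=O`.

As drawn, from left to right, this step is an electrocyclic ring opening of a cyclobutenone to a vinylketene.

Read the labels with me. The ring of the reactant holds four carbons. Going round it, one meets C1, C5, C3 and C6. C3 is the carbonyl carbon. C5 is the saturated ring carbon and carries the methoxy group. C6 carries the benzyl group and is joined to C1 by the ring double bond. Going from left to right, C3-C5 breaks, C1-C5 rises to a double bond, C3-C6 rises to a double bond and C6-C1 drops to a single bond. The product is an open chain with the ketene carbon at C3.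

Now follow the forecaster's thinking. The forecaster reasoned that the benzyl group on C6 should do little to the barrier. The forecaster judged the methoxy group on C5 to matter much more. It reasoned that the oxygen in the drawn product had rotated inward, to the same side as C6. It reasoned that a donating lone pair turning inward would mix with the filled breaking bond and not with its empty partner, and that this sense of rotation would be electronically unfavourable. The forecaster concluded that this opening would be harder than that of the parent cyclobutenone. The forecaster guessed a value for the barrier from this. The forecaster pictured a stretched and twisted ring at the transition state. The forecaster guessed a length for C3-C5 at that point, and it concluded that the transition state would be central.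

Now we turn to the calculation. One convention comes before any energy: barriers are counted from the reactant at its lowest located minimum; unless something else is named they are given in enthalpy, in the gas phase, at ωB97M-V/def2-TZVP//B3LYP-D3(BJ)/def2-SVP.

Next, the height of the climb. For this opening the calculation gives a barrier in enthalpy above the reactant at its lowest located minimum at ωB97M-V/def2-TZVP//B3LYP-D3(BJ)/def2-SVP in the gas phase that comes to 36.2 kcal/mol. The blind forecast of 33.0 kcal/mol for the barrier in enthalpy above the reactant at its lowest located minimum at ωB97M-V/def2-TZVP//B3LYP-D3(BJ)/def2-SVP in the gas phase lies 3.2 kcal/mol under the calculated value.

What sort of path is it? The path runs in one stage.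

Then there is the breaking bond itself. The optimised structures have a C3-C5 distance of 1.58 Å at the reactant end of the path and a C3-C5 distance of 2.14 Å at the transition state. The forecast of 2.18 Å for C3-C5 is 0.04 Å longer than the calculated value and counts as a hit.

Two further quantities describe the saddle point: the charges are IAO charges and the bond orders are of Wiberg's kind, in the IAO basis, at B3LYP-D3(BJ)/def2-SVP. C3 carries a charge of 0.34 e on C3 at the reactant end of the path and a charge of 0.34 e on C3 at the transition state. C5 carries a charge of 0.04 e on C5 at the reactant end of the path and a charge of 0.00 e on C5 at the transition state.

The breaking bond comes to a bond order of 0.40 for C3-C5. The other three bonds that change show a bond order of 1.31 for C3-C6, a bond order of 1.28 for C1-C5 and a bond order of 1.40 for C6-C1. C3-C5 stands at 57% of its change in bond order.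

Where on the path does the saddle point sit? The blind forecast that the transition state would be central holds: the saddle point is central.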